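Two bonds have to be made in `[CH2:9]=[N+:2]=[N-:6].CS(=O)(=O)[C:7](C)=[CH2:8]>>CS(=O)(=O)[C@:7]1(C)[CH2:9][N:2]=[N:6][CH2:8]1`: C9-C7 and N6-C8. No bond has to be broken outright. C9-N2 drops to a single bond, and C7-C8 drops to a single bond. Every atom keeps the neighbours it starts with, and the new bonds come on top of those.

Take the left-hand partner. It is a chain of three atoms: C9 is a methylene carbon doubly bonded to N2, N2 carries a formal positive charge, and N6 at the far end carries a formal negative charge. The drawing has a double bond between N2 and N6, and the product as drawn has a double bond there as well, so the drawn structures register nothing at that link.

The right-hand partner is an alkene with two different ends. C7 carries a methyl group and a methylsulfonyl group, and C8 is a plain methylene end. The sulfur stays attached to C7, and its two oxygens and its methyl group stand outside the list of changing bonds. No hydrogen moves: C8 and C9 each carry two hydrogens on both sides of the arrow.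

The drawing also fixes which end meets which. The carbon end of the chain, C9, goes to the substituted alkene carbon C7, and the nitrogen end, N6, goes to the methylene end C8. C7 then has four neighbours other than hydrogen: the methyl carbon, the sulfur, C8 and C9. Read round the product, the ring runs C7, C9, N2, N6, C8 and back to C7, a ring of five atoms. The product is drawn with no formal charge on any atom.

At the saddle point the reacting atoms C9, N2, N6, C8 and C7 form a ring of five atoms. How high is the barrier to reach it?

Energies are electronic, at B3LYP-D3(BJ)/def2-SVP; the barrier is counted from the complex of the two partners; each number in a solvent rests on single points at the gas-phase geometries and is set against the gas phase; 0.5 kcal/mol or less counts as about the same. For this step the calculation gives a barrier of 13.5 kcal/mol in the gas phase. The conductor-like model raises the barrier by 0.1 kcal/mol in acetonitrile and leaves it unchanged to the tenth of a kcal/mol in toluene: both count as about the same as in the gas phase. SMD lowers the barrier by 0.3 kcal/mol in acetonitrile and lowers it by 0.4 kcal/mol in toluene: both count as about the same as in the gas phase. For each solvent the two continuum models, the conductor-like one and SMD, give barriers within 0.5 kcal/mol of each other. By charge is meant the IAO charge. The labelled atoms are C9, N2 and N6 of the chain and C7 and C8 of the alkene; at them C9-C7 and N6-C8 form, while C9-N2 and C7-C8 drop to single bonds. Signs aside, the labelled atoms bear 0.25 e less charge at the transition state than at the reactant end of the path. Take 100 steps computed alike whose labelled atoms bear over 0.10 e less charge, signs aside, at the transition state: acetonitrile in the conductor-like model lowers the barrier in 31 of them, leaves it about the same in 36 and raises it in 33; this step is among the 36 with about the same barrier; in SMD acetonitrile leaves this step's barrier about the same.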